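I read the groups around the reacting atoms in this drawing: `c1(NCc2ccc(c([c:2]2)OC[CH:3]=[CH2:4])OC)ccc(S(Nc2nccs2)(=O)=O)cc1>>N(Cc1ccc(OC)c2[c:2]1[C@H:3]([CH2:4])CO2)c1ccc(cc1)S(=O)(Nc1sccn1)=O`. C2 sits in a benzene ring and is drawn as a radical. One neighbour of C2 carries a methylene linked to an amine nitrogen. The other neighbour carries the ether oxygen of the allyl group. A methoxy group sits on the next ring carbon. C3 is the inner alkene carbon, and C4 is the terminal methylene. I commit to the bonds. C3-C2 forms. C4-C3 drops to a single bond. In the product, C4 carries the radical. The step is an attack of an aryl radical on an allyl group that makes a five-membered ring.

Now a blind forecast from these structures. The forecaster reasoned that a radical in an in-plane orbital with strong s character would be very reactive. It argued that a new sigma bond replacing a weak pi bond would make the step strongly exergonic. It expected an early, reactant-like transition state. The forecaster judged that the short tether would bring C3 into reach of the radical orbital. It expected free energy to add to the barrier because the rotors of the allyl chain would freeze at the transition state. The forecaster reasoned that an early transition state would mean a long forming bond. It thought the geometric constraint of the ring closure would keep that bond from being very long.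

Now the transition state. The optimised structure shows C3-C2 at 2.30 Å at the saddle point. The forecast of 2.30 Å for C3-C2 proved right to the printed digit. For the alkene bond I set three pictures side by side: C4-C3 at 1.32 Å at the reactant end, C4-C3 at 1.35 Å in the transition state and C4-C3 at 1.48 Å at the product end of the path. The new bond in the product stands as C3-C2 at 1.53 Å at the product end of the path.

Next, the height. I fix the terms: barriers start from the minimum at the start of the path, in gas-phase free energy (low modes after Grimme, 1 atm and 298 K). OrbMol v2 (a neural network potential) provided energies and coordinates. For this closure the computation finds a barrier of 2.6 kcal/mol. The blind forecast of 6.0 kcal/mol for the barrier came out 3.4 kcal/mol too high. And the balance of the step? I get a reaction energy of -31.4 kcal/mol, from one end of the path to the other. One starting conformer lies behind the barrier. The potential was fitted to ωB97M-V in def2-TZVPD.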